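Which bonds change in the step `Fc1ccc([N:6]=[N+:3]=[N-:9])cc1.CS[C:5]#[C:4]C>>CS[c:5]1[n:6](-c2ccc(F)cc2)[n:3][n:9][c:4]1C`, and how high is its barrier?

The reacting atom C5 carries a methylthio group, bonded through sulfur, and the reacting atom C4 carries a methyl group; these two carbons are the ends of the triple bond of the alkyne `CC#CSC`, and neither bears a hydrogen. In the aryl azide `[N-:9]=[N+:3]=[N:6]c1ccc(F)cc1`, N6 is bonded to a benzene ring that has a fluorine in the para position, N3 is the central nitrogen with the formal positive charge, and N9 is the terminal nitrogen with the formal negative charge. As drawn, from left to right, this step is a 1,3-dipolar cycloaddition of an azide to an alkyne.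

Two bonds form, and each joins an end of the azide to an end of the alkyne. N6, the nitrogen that bears the aryl ring, bonds to C5, the carbon that bears sulfur: N6-C5 is a new bond. N9, the terminal nitrogen, bonds to C4, the carbon that bears the methyl group: N9-C4 is a new bond. No bond breaks as drawn. C5-C4 is a triple bond in the alkyne and drops to a double bond in the product. N3 takes no bond to carbon and stays between N6 and N9. The product `CS[c:5]1[c:4](C)[n:9][n:3][n:6]1-c1ccc(F)cc1` has a new five-membered ring, a triazole, made up of C5, N6, N3, N9 and C4. C5 now bears sulfur, N6 and C4; C4 bears its methyl group, N9 and C5; N6 bears the aryl ring, N3 and C5.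

Barriers from the separated molecules, in electronic energy, in the gas phase, on geometries optimised at B3LYP-D3(BJ)/def2-SVP. This step's barrier is 14.3 kcal/mol at B3LYP-D3(BJ)/def2-SVP and 17.7 kcal/mol at B3LYP-D3(BJ)/def2-TZVP: it moves by +3.4 kcal/mol. The 125 steps of its class computed alike show +3.6 kcal/mol in the median for that change, eight of ten between +3.0 kcal/mol and +4.8 kcal/mol: this step lies inside that span. A next step of this class computed alike: its barrier at B3LYP-D3(BJ)/def2-SVP plus the class's median, give or take 1.2 kcal/mol, is what to expect at B3LYP-D3(BJ)/def2-TZVP: it held in eight of ten or more of these steps. For this step too the sum came within the allowance: 17.9 kcal/mol, 0.2 kcal/mol from its barrier at B3LYP-D3(BJ)/def2-TZVP.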